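What did the forecaster have in hand, and what was missing? It had the drawn structures, `[CH2:5]=[CH:2]/[CH:6]=[CH:3]\[CH2:4]C#N` on one side and `[CH3:5]/[CH:2]=[CH:6]\[CH:3]=[CH:4]/C#N` on the other, and the list of the bonds that change. It had no energy, no distance and no bond order. Anyone can read the bookkeeping from the drawing. H4 sits on C4, the carbon that bears the cyano group. H4-C4 breaks and H4-C5 forms, and C5 is the terminal methylene carbon at the other end of the chain. C4-C3 rises to a double bond, and so does C6-C2. C3-C6 drops to a single bond, and so does C2-C5. In the product the cyano group stands on a carbon of the diene, and C5 is a methyl carbon.

From there the reasoning was the forecaster's own. The forecaster reasoned that C4 takes on double-bond character on the way and that the cyano group could conjugate with it. It expected this to bring the barrier below that of a diene without such a group. The forecaster thought that the product, with its cyano group conjugated to the diene, would lie below the reactant. The forecaster inferred that the transition state should therefore sit on the reactant side. The breaking bond was expected to be stretched less than in a symmetric transfer, and the forming bond was expected to be still comparatively long.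

What has to be known now, and in what order? The geometry of the saddle point comes before any energy. Where is the hydrogen with respect to the carbon it is going to? The optimised structure has H4-C5 at 1.43 Å at the transition state, against H4-C5 at 1.10 Å at the product end of the path. On this distance, the blind forecast of 1.50 Å for H4-C5 at the transition state was 0.07 Å too long, which counts as a hit. And how far has it moved from the carbon it leaves? Here the starting value is H4-C4 at 1.10 Å at the reactant end of the path, and the saddle point shows H4-C4 at 1.46 Å at the transition state. The forecast of 1.38 Å for H4-C4 was 0.08 Å too short, which counts as a hit.

Is this point a true saddle for the transfer of the hydrogen? The frequency analysis finds a single imaginary frequency of 1488i cm-1, and H4-C5 makes up 50% of the stretching of the two forming and breaking bonds in the imaginary mode.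

Distances alone do not tell how much bonding has changed hands. A convention is needed: the bond orders are of Wiberg's kind, in the IAO basis and the charges are IAO charges, at B3LYP-D3(BJ)/def2-SVP. The hydrogen carries a bond order of 0.46 for H4-C5 at the transition state and a bond order of 0.43 for H4-C4. What about the carbon chain? Along it the calculation gives a bond order of 1.27 for C4-C3, a bond order of 1.53 for C3-C6 and a bond order of 1.39 for C6-C2; the remaining link has a bond order of 1.43 for C2-C5. Expressed as progress, H4-C5 has made 48% of its change in bond order, and H4-C4 has made 52% of its change in bond order. As for where the saddle point lies on the way, the blind forecast that the transition state would be early does not hold: the transition state is central.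

Does the path hold any stop between the two ends? In the calculation, the path has a single stage, and along the path H4-C4 and H4-C5 change together.

Only the energies remain, and they need their frame: the level is B3LYP-D3(BJ)/def2-TZVP//B3LYP-D3(BJ)/def2-SVP in the gas phase and the energies are given in electronic energy, unless something else is named; a barrier is counted from the reactant at its lowest located minimum. How do the two sides compare? The step has a reaction energy in electronic energy between the separate, relaxed molecules of the two sides at B3LYP-D3(BJ)/def2-TZVP//B3LYP-D3(BJ)/def2-SVP in the gas phase that comes to -6.8 kcal/mol. How high is the climb? The saddle point stands for a 34.4 kcal/mol barrier in electronic energy above the reactant at its lowest located minimum at B3LYP-D3(BJ)/def2-TZVP//B3LYP-D3(BJ)/def2-SVP in the gas phase. Concerning that height, the blind forecast of 31.0 kcal/mol for the barrier in electronic energy above the reactant at its lowest located minimum at B3LYP-D3(BJ)/def2-TZVP//B3LYP-D3(BJ)/def2-SVP in the gas phase was 3.4 kcal/mol too low.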